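The question: in what two ways can `Fc1ccc([C:6]#[N+:9][CH2-:8])cc1` and `O=C1OC[CH:2]=[CH:1]1` join through two new bonds, and what does the calculation give for each way?

Start with the structures as drawn. In the open-chain molecule, C6 carries a benzene ring with fluorine para to it, and C6 is triply bonded to N9. N9 bears a formal positive charge, and its other neighbour is C8, a methylene end with a formal negative charge. The atoms C6, N9 and C8 make a chain, and the new bonds start from its two ends, C6 and C8. The other molecule is a five-membered ring with an ester group in it. Its double bond joins C1 and C2. C1 sits next to the carbonyl carbon of the ester group, and C2 sits next to the ring methylene group that carries the ring oxygen. The two ends of the chain differ, and the two ends of the double bond differ too, and two pairings are possible.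

On path 2, C6-C2 and C8-C1 form, which gives `O=C1OC[C@H:2]2[C:6](c3ccc(F)cc3)=[N:9][CH2:8][C@@H:1]12`. On path 1, C6-C1 and C8-C2 form, which gives `O=C1OC[C@@H:2]2[CH2:8][N:9]=[C:6](c3ccc(F)cc3)[C@H:1]12`. On both paths C1-C2 drops to a single bond. Each product holds a new five-membered ring with a carbon-nitrogen double bond in it. In the product of path 1, C6 is bonded to C1, beside the carbonyl carbon; in the product of path 2, C8 is bonded to C1.

Three questions are open. How far apart are the atoms of each new bond at the transition state? How high is each barrier? What differs between the two transition states?

For what comes next, charges are IAO charges and bond orders are Wiberg bond orders in the IAO basis, at B3LYP-D3(BJ)/def2-SVP. Take the saddle point of each path in turn. C6-C2 at the transition state of path 2, 2.33 Å, is shorter than C8-C1, 2.60 Å. For the other pairing, C6-C1 at the transition state of path 1, 2.46 Å, and C8-C2, 2.45 Å, are about the same. Where do these saddle points stand on their paths? In the calculation, the transition state is early in both paths.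

Now the barriers. Unless something else is named, barriers are counted from the separated molecules and given in electronic energy, in the gas phase, at ωB97M-V/def2-TZVP//B3LYP-D3(BJ)/def2-SVP. Set side by side, the barrier in electronic energy above the separated molecules at ωB97M-V/def2-TZVP//B3LYP-D3(BJ)/def2-SVP in the gas phase on path 2, 1.2 kcal/mol, and that on path 1, 0.6 kcal/mol, are about the same. Put as a gap, the barrier in electronic energy above the separated molecules at ωB97M-V/def2-TZVP//B3LYP-D3(BJ)/def2-SVP in the gas phase of path 1 and that of path 2 lie 0.6 kcal/mol apart, which counts as about the same. On the verdict, path 1 and path 2 lie too close to name a winner.

What differs between the saddle points? C6 bears the benzene ring on both paths, and its charges can be compared directly: the charge on C6 at the transition state of path 2, 0.03 e, is more negative than that at the transition state of path 1, 0.07 e. C8 is the methylene end on both paths, and here the charge on C8 at the transition state of path 2, -0.22 e, is more positive than that at the transition state of path 1, -0.26 e. The two carbons of the former double bond come next. Path 2 shows C1 with a charge of -0.26 e at the transition state of path 2 and C2 with a charge of -0.14 e. Path 1 shows C1 with a charge of -0.24 e at the transition state of path 1 and C2 with a charge of -0.16 e.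

What about the two products? The reaction energy in electronic energy between the separate, relaxed molecules of the two sides at ωB97M-V/def2-TZVP//B3LYP-D3(BJ)/def2-SVP in the gas phase on path 2, -75.7 kcal/mol, and that on path 1, -75.2 kcal/mol, are about the same. The same two transition states also carry a second pair of barriers: the barrier in electronic energy above the separated molecules at B3LYP-D3(BJ)/def2-SVP in the gas phase on path 2, -2.3 kcal/mol, is higher than that on path 1, -4.3 kcal/mol.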